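`ON[CH2:2][OH:8].O=[C:3]=[NH:1]`

C2 carries two heteroatoms as drawn, the hydroxyl oxygen O8 and the nitrogen of a hydroxyamino group, along with H2 and one further hydrogen, in the step `ON[CH2:2][OH:8].O=[C:3]=[NH:1]>>ON[CH:2]=[O:8].O=[CH:3][NH2:1]`. This step is classed by the bonds that change in it: a carbon-hydrogen bond forms, a hydrogen-nitrogen bond forms, a carbon-hydrogen bond breaks, a hydrogen-oxygen bond breaks, a carbon-oxygen single bond becomes a double bond and a carbon-nitrogen double bond becomes a single bond; the other members are steps that start from two molecules, taken from a public data set and computed anew, that share this pattern. Of a structure only the changing bonds, and which of them have an atom in common, decide on membership; 8 non-hydrogen atoms is the largest member's size.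

What are the two molecules? One is a saturated chain of oxygen, nitrogen, carbon and oxygen, with a hydrogen on each oxygen, one on the nitrogen and two on the carbon. The other is isocyanic acid: C3 stands between N1 and its oxygen, double-bonded to both, and N1 bears one hydrogen.

Where do the hydrogens go? H2 passes from C2 to C3: C2-H2 breaks and C3-H2 forms. H8 passes from O8 to N1: O8-H8 breaks and N1-H8 forms. Both start on the bonded pair C2 and O8 of the saturated molecule, and both end on the bonded pair C3 and N1 of isocyanic acid.

What happens between the heavy atoms? C2-O8 rises to a double bond, and N1-C3 drops to a single bond. At the saddle point the reacting atoms form a ring of six atoms.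

What is new in the products? One has a carbonyl group at C2, a formamide with a hydroxyl group on its nitrogen. The other is formamide itself, with a hydrogen new on C3 and a second hydrogen on N1.

The geometries come from B3LYP-D3(BJ)/def2-SVP; the barriers, electronic energies in the gas phase, count from the separated molecules. -3.5 kcal/mol: by so much this step's barrier moves from B3LYP/def2-SVP, 31.9 kcal/mol, to B3LYP-D3(BJ)/def2-SVP, 28.4 kcal/mol. For that change the class's median is -4.7 kcal/mol over 31 steps computed alike; eight of ten lie between -5.7 kcal/mol and -3.8 kcal/mol; this step lies over the upper end of that span. For a next step computed alike expect the barrier at B3LYP-D3(BJ)/def2-SVP within 1.0 kcal/mol of its barrier at B3LYP/def2-SVP plus the class's median: it held in eight of ten or more of these steps. This step's own barriers, 31.9 kcal/mol at B3LYP/def2-SVP and 28.4 kcal/mol at B3LYP-D3(BJ)/def2-SVP, differ by 3.5 kcal/mol; the sum with the median, 27.2 kcal/mol, is 1.2 kcal/mol off, outside the allowance. This step is one of the 31 steps counted. B3LYP-D3(BJ)/def2-SVP puts this step's barrier too low: on the same geometries ωB97M-V/def2-TZVP gives 40.8 kcal/mol.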